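Student: What does the barrier of this step, `CC(C)C[c:2]1[n:6][n:11][cH:8][n:9][n:3]1.CO[C:5]#[CH:10]>>CO[C:5]1=[CH:10][C@H:8]2[N:11]=[N:6][C@:2]1(CC(C)C)[N:3]=[N:9]2`, come to in two kinds of calculation, and what allowance does a next step of its class need?

Tutor: Two bonds have to be made, C2-C5 and C8-C10, and the drawing breaks none outright. As drawn, from left to right, this step is a Diels-Alder reaction of an azine with an alkyne. The azine is `CC(C)C[c:2]1[n:6][n:11][cH:8][n:9][n:3]1`, a tetrazine: a six-membered ring of C2, N6, N11, C8, N9 and N3 with four nitrogens. C2 carries an isobutyl group and C8 a hydrogen. The alkyne is `[CH:10]#[C:5]OC`, with a methoxy group on C5 and a hydrogen on C10. C2 and C8 stand opposite each other in the ring, and each takes up one end of the alkyne. C5-C10 drops to a double bond. N3-N9 and N6-N11 each rise to a double bond, and C2-N3, C2-N6, N9-C8 and N11-C8 each drop to a single bond. New in the product is a bicyclic frame: C2 and C8 are bridgeheads, joined by three two-atom bridges, N3-N9, N6-N11 and C5-C10. Electronic energies in the gas phase, barriers from the separated molecules; both levels on geometries from B3LYP-D3(BJ)/def2-SVP. 21.2 kcal/mol at B3LYP/def2-SVP, 13.1 kcal/mol at B3LYP-D3(BJ)/def2-SVP: this step's barrier moves by -8.1 kcal/mol between the two. Computed alike, 182 steps of its class show a median move of -9.1 kcal/mol; eight of ten are found in the span from -10.9 kcal/mol to -7.2 kcal/mol: this step lies inside that span. For a next step computed alike, put the B3LYP-D3(BJ)/def2-SVP barrier at the B3LYP/def2-SVP barrier plus the class's median, allowance 1.9 kcal/mol: no fewer than eight of ten counted steps lay within the allowance. This step's own two misses: 8.1 kcal/mol with nothing added, 1.0 kcal/mol with the median added (12.1 kcal/mol against 13.1 kcal/mol); the second is within the allowance. This step does not belong to the 182 steps counted.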